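`CCC(=O)[C:1]1=[CH:4][O:2][C:3]1(C)C>>CCC(=O)[C:1]([CH:4]=[O:2])=[C:3](C)C`

`C[C:3]1(C)[O:2][CH:4]=[C:1]1Cl>>C[C:3](C)=[C:1](Cl)[CH:4]=[O:2]`

The two reactions drawn here belong to one class: read from left to right, each is a four-electron ring opening of a 2H-oxete.

Both the propanoyl member and the chloro member start from the same core: a four-membered ring holding one oxygen and three carbons, with one carbon-carbon double bond. Going round the ring, O2 is joined to C3, C3 to C1, C1 to C4 by the double bond, and C4 back to O2. In both molecules C3 carries two methyl groups and C4 carries one hydrogen. In both reactions the bond O2-C3 breaks and the ring opens; no new bond forms between atoms that were apart. In the same step O2-C4 rises to a double bond, C1-C3 rises to a double bond, and C4-C1 drops to a single bond. The one change between the members is the group on C1: a propanoyl group, joined through its carbonyl carbon, in the propanoyl member, and a chlorine atom in the chloro member. This group sits directly on a reacting atom: C1 keeps its three neighbours, both of its ring bonds change, and it stands next to C3, the carbon end of the broken bond. Each product is an open-chain aldehyde with C4 as its carbonyl carbon. The product of the propanoyl member also holds a ketone.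

A gap is called only where it is larger than 1.0 kcal/mol; both members' barriers are counted from the reactant at its lowest located minimum; the barriers are given in electronic energy, all of them at B3LYP-D3(BJ)/def2-SVP; no structure is optimised anew in the solvent model: the geometries are the gas-phase ones.

In the gas phase, the propanoyl member has a barrier of 19.7 kcal/mol and the chloro member one of 24.6 kcal/mol; between the two lies a gap of 4.9 kcal/mol, the propanoyl member being the lower.

The propanoyl member's barrier stands at 17.9 kcal/mol and the chloro member's at 22.5 kcal/mol in a conductor-like polarizable continuum model of acetonitrile: the two lie 4.6 kcal/mol apart, and the propanoyl member has the lower barrier.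

The propanoyl member's barrier moves by -1.8 kcal/mol from the gas phase to the conductor-like model of acetonitrile, the chloro member's by -2.1 kcal/mol; taken as the chloro member's barrier less the propanoyl member's, the gap is +4.9 kcal/mol in the gas phase and +4.6 kcal/mol in the conductor-like model of acetonitrile, a move of 0.3 kcal/mol.

Across 368 counted pairs of 264 reactions in this class, a gap moves by 0.4 kcal/mol in the median where a barrier moves by 1.8 kcal/mol (sizes alone), and by 0.9 kcal/mol or less in eight pairs of ten; counted over the 296 pairs whose gap is called in the gas phase: the same order in the conductor-like model of acetonitrile in 287, the other order in none, too close to call in 9; this pair is one of those counted.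

If a further pair of this class is in question, the estimate of the gap in the conductor-like model of acetonitrile is the gap in the gas phase, to within 0.9 kcal/mol in eight cases of ten; against a gap's 0.4 kcal/mol, a barrier's own median move is 1.8 kcal/mol: twice as much or more; how true the continuum model is lies outside these numbers.

For this pair the gap's move is 0.3 kcal/mol: within the 0.9 kcal/mol that covers eight cases of ten; the order of the two holds, with the propanoyl member the lower in the gas phase as in the conductor-like model of acetonitrile.

How often such an estimate holds was counted on some computed cases of the class; for further cases it may hold less often.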